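Notes to self on this one. The forecaster had the two structures, the bonds that change, the level, the medium and the question; it had no number from the calculation. The step as drawn: `FC(F)[CH2:8][OH:7].C[C:4](Cc1ccco1)=[O:3]>>FC(F)[CH:8]=[O:7].C[C@H:4](Cc1ccco1)[OH:3]`. As drawn, from left to right, this step is an uncatalysed transfer of two hydrogens from an alcohol to a carbonyl group. Partner A is `[OH:7][CH2:8]C(F)F`, which bears H7, H8, O7 and C8, and partner B is `C[C:4](=[O:3])Cc1ccco1`, which bears O3 and C4.

First, just reading the drawing. C8 carries the difluoromethyl group, O7 and two hydrogens, one of them H8. O7 carries H7. C4 carries a methyl group, a methylene arm leading to the furan ring, and the carbonyl oxygen O3. Going left to right, H8-C8 breaks and H8-C4 forms. O7-H7 breaks and H7-O3 forms. C8-O7 rises to a double bond and C4-O3 drops to a single bond, so the left partner ends as an aldehyde and the right one as a secondary alcohol.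

Now the forecaster's line of thought. The forecaster pictured one cyclic step, with H8 crossing as a hydride and H7 as a proton. It reasoned that the difluoromethyl group would make H8 a poorer hydride and would destabilize the aldehyde. It thought the same group would make O7 more acidic and that this would help only in part. The forecaster judged the carbonyl at C4 to be modestly electrophilic, since the methyl group and the furylmethyl arm should donate mildly. With no metal or base to hold the two oxygens, the barrier would get no help from outside. The forecaster expected the exchange to be close to thermoneutral, and it reasoned that such an exchange should have a central transition state. H8 was expected to stand between the two carbons with H8-C8 stretched. H7 should be lighter to shift and should stay nearer to O7 with O7-H7 stretched.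

Energy next. The setting, unless another is named: electronic energy, ωB97M-V/def2-TZVP//B3LYP-D3(BJ)/def2-SVP, the gas phase, with a barrier measured from the separated molecules. How high is the saddle point? With the saddle point and the minima on both sides kept as optimised at B3LYP-D3(BJ)/def2-SVP, the barrier in electronic energy above the separated molecules in the gas phase comes to 22.8 kcal/mol at B3LYP-D3(BJ)/def2-SVP, 32.3 kcal/mol at M06-2X/6-311+G(d,p), 26.6 kcal/mol at ωB97X-D/def2-SVP, 32.7 kcal/mol at ωB97X-D/def2-TZVP and 33.3 kcal/mol at ωB97M-V/def2-TZVP. The blind forecast of 47.0 kcal/mol for the barrier in electronic energy above the separated molecules at ωB97M-V/def2-TZVP//B3LYP-D3(BJ)/def2-SVP in the gas phase turned out 13.7 kcal/mol too high.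

Then the two bonds that break. The carbon-hydrogen bond on partner A starts with H8-C8 at 1.11 Å at the reactant end of the path and reaches H8-C8 at 1.33 Å at the transition state. The forecast of 1.38 Å for H8-C8 turned out 0.05 Å too long, which counts as a hit. The oxygen-hydrogen bond on the same partner starts with O7-H7 at 0.97 Å at the reactant end of the path and reaches O7-H7 at 1.26 Å at the transition state. The forecast of 1.20 Å for O7-H7 turned out 0.06 Å too short, which counts as a hit.

On to the bonds that form. The optimised saddle point has H8-C4 at 1.36 Å, and the path ends with H8-C4 at 1.11 Å at the product end of the path. Its other new bond shows H7-O3 at 1.13 Å at the transition state, and the path ends with H7-O3 at 0.97 Å at the product end of the path. The guess that H7 would stay nearer to O7 did not hold: at the saddle point it is nearer to O3.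

Which way does charge go? Start with the frontier orbitals. Partner A offers the HOMO of partner A at -7.9 eV at B3LYP-D3(BJ)/def2-SVP and the LUMO of partner A at 1.4 eV at B3LYP-D3(BJ)/def2-SVP. Partner B offers the HOMO of partner B at -6.1 eV at B3LYP-D3(BJ)/def2-SVP and the LUMO of partner B at -0.7 eV at B3LYP-D3(BJ)/def2-SVP. Across the pair, the calculation has a gap of 7.3 eV from the HOMO of partner A to the LUMO of partner B at B3LYP-D3(BJ)/def2-SVP, beside a gap of 7.5 eV from the HOMO of partner B to the LUMO of partner A at B3LYP-D3(BJ)/def2-SVP.

Bond orders are Wiberg bond orders in the IAO basis and charges are IAO charges, at B3LYP-D3(BJ)/def2-SVP. At the saddle point, partner A has given up 0.14 e of charge at the transition state, and partner B has taken up 0.14 e of charge at the transition state. Atom by atom, the carbon giving up its hydrogen has -0.05 e on C8 at the reactant end of the path, and then 0.10 e on C8 at the transition state. The carbon receiving that hydrogen has 0.41 e on C4 at the reactant end of the path, and then 0.29 e on C4 at the transition state. The alcohol oxygen has -0.54 e on O7 at the reactant end of the path, and then -0.47 e on O7 at the transition state. The carbonyl oxygen has -0.41 e on O3 at the reactant end of the path, and then -0.48 e on O3 at the transition state.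

Last question: where on the path does the saddle point stand? The bond order of O7-H7 at the transition state, 0.36, is smaller than that of H8-C8, 0.48. The bond order of H7-O3 at the transition state, 0.51, is larger than that of H8-C4, 0.44. The two carbon-oxygen bonds show a bond order of 1.35 for C8-O7 at the transition state and a bond order of 1.27 for C4-O3. Along the path the bonds change in one stage, and along the path H7-O3 and H8-C4 change together. Bond by bond, H8-C8 has covered 48% of the way to its product bond order at the transition state, and O7-H7 has covered 59% of the way to its product bond order. On the forming side, H8-C4 has covered 47% of the way to its product bond order, and H7-O3 has covered 60% of the way to its product bond order. The four forming and breaking bonds have made 54% of their change in bond order on average. The blind forecast that the transition state would be central holds: the saddle point is central.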